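`CC(=O)/[CH:3]=[CH:1]/[O:7][CH2:2]/[CH:9]=[CH:4]/C`

The bond to be made is C3-C4 and the bond to be broken is O7-C2, as the reaction drawn here lays out: `CC(=O)/[CH:3]=[CH:1]/[O:7][CH2:2]/[CH:9]=[CH:4]/C>>CC(=O)[C@H:3]([C@@H:4](C)[CH:9]=[CH2:2])[CH:1]=[O:7]`. The step drawn here, read from left to right, is a Claisen-type [3,3]-sigmatropic rearrangement of an allyl vinyl or allyl aryl ether, sulfide or amine. The reactant is an open-chain ether in which O7 links two carbon chains. On one side O7 is bonded to C1, which is joined by a double bond to C3, and C3 carries an acetyl group. On the other side O7 is bonded to the methylene carbon C2, which is attached to C9, and C9 is joined by a double bond to C4, which carries a methyl group. Both double bonds are drawn trans. C1-O7 rises to a double bond and C3-C1 drops to a single bond, which turns C1 into a formyl carbon. C2-C9 rises to a double bond and C9-C4 drops to a single bond, which makes C9 and C2 a vinyl group on C4. In the open-chain product, C3 bears one hydrogen, the acetyl group, the formyl group and C4, while C4 bears one hydrogen, the methyl group, the vinyl group and C3. C3 and C4 are neighbouring stereocentres, each with the configuration drawn in the product. Every structure stays as optimised in the gas phase; a solvent model changes the energy alone; the level is B3LYP-D3(BJ)/def2-SVP throughout, and the kind of energy is electronic; a barrier is counted from the reactant at its lowest located minimum. This step has a barrier of 28.1 kcal/mol in the gas phase and one of 27.1 kcal/mol in a conductor-like polarizable continuum model of toluene, a shift of -1.0 kcal/mol with the change of medium. Among the steps counted for the class, 2,229 in all, a median shift of -0.6 kcal/mol is found, and a span of -1.1 kcal/mol to -0.1 kcal/mol for eight of ten; this step, itself counted, lies within that span. When a further step of the class is taken up, take 0.6 kcal/mol off the value in the gas phase, and the result estimates that step's barrier in the conductor-like model of toluene, plus or minus 0.5 kcal/mol (so far does the span reach from its median); the margin speaks of the shift alone and leaves open whether the continuum model is right; more than half of the median shift is margin here (0.5 kcal/mol of 0.6 kcal/mol): the direction carries to a further step, the size much less so. Taking this step as the case, 28.1 kcal/mol less 0.6 kcal/mol is 27.5 kcal/mol; the barrier computed in the conductor-like model of toluene is 27.1 kcal/mol; the gap, 0.4 kcal/mol, lies inside the margin; with nothing taken off the gap would be 1.0 kcal/mol.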